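`C=N[C:1](C)([CH3:4])[CH2:3][CH:8]=[O:6]`

On C1 of the reactant sit two methyl groups, one of them labelled C4, a nitrogen that carries a methylidene group through a double bond, and the methylene carbon C3; next to C3 stands the aldehyde carbon C8 with its oxygen O6, as the reaction shows: `C=N[C:1](C)([CH3:4])[CH2:3][CH:8]=[O:6]>>[OH:6][CH:8]=[CH2:3].C=N[C:1](C)=[CH2:4]`. Sorted by what happens to the bonds, this step stands with steps that start from one molecule, from two public data sets, recomputed alike, in which likewise a hydrogen-oxygen bond forms, a carbon-carbon bond breaks, a carbon-hydrogen bond breaks, two carbon-carbon single bonds become double bonds and a carbon-oxygen double bond becomes a single bond. Membership goes by the changing bonds and by which of them share an atom, not by what else the molecule bears; the largest member has 10 non-hydrogen atoms.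

The reactant is one open-chain molecule holding an aldehyde group and an imine group. C1 is bonded to four non-hydrogen atoms, so it bears no hydrogen, while C4 bears three hydrogens, H4 among them, C3 bears two and C8 bears one. The C4-H4 bond breaks and the O6-H4 bond forms, which passes H4 from carbon to oxygen. The C1-C3 bond breaks, and this splits the molecule in two. C1-C4 rises to a double bond, C8-C3 rises to a double bond, and C8-O6 drops to a single bond. At the saddle point, the reacting atoms C1, C3, C8, O6, H4 and C4 form a ring of six atoms. Ethenol, `[CH2:3]=[CH:8][OH:6]`, carries a hydroxyl group on C8 and has C3 as its methylene end; the second product, `C=N[C:1](=[CH2:4])C`, has C4 as its methylene end, on a C1 that bears the methyl group and the nitrogen.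

Gas phase, electronic energies, barriers from the minimum at the reactant end of the path; the geometries come from B3LYP-D3(BJ)/def2-SVP. The barrier of this step: 57.0 kcal/mol at M06-2X/def2-TZVP; 58.3 kcal/mol at ωB97M-V/def2-TZVP; the move, +1.3 kcal/mol. Of its class 32 steps are computed alike: for them that move has a median of +2.1 kcal/mol, and eight of ten lie between +1.1 kcal/mol and +2.7 kcal/mol: this step lies inside that span. For a next step of this class computed alike, add the class's median to its barrier at M06-2X/def2-TZVP and allow 1.0 kcal/mol either way for the barrier at ωB97M-V/def2-TZVP: the sum lay that near in eight of ten or more of the steps counted. Taken as it is, this step's barrier at M06-2X/def2-TZVP misses the one at ωB97M-V/def2-TZVP by 1.3 kcal/mol; with the median added it reads 59.1 kcal/mol and misses by 0.8 kcal/mol: within the allowance. This step is itself among the 32 steps counted.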